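In vinyl acetate, `CC(=O)O[CH:9]=[CH2:7]`, the acetate group is attached through its ester oxygen to C9. That carbon also holds one hydrogen and its double bond to C7, and C7 is a bare methylene end with two hydrogens. The other molecule, `[cH:2]1[cH:10][n:8][n:3][cH:11][n:1]1`, is a triazine, a six-membered ring of three carbons and three nitrogens. Its atoms run C2, C10, N8, N3, C11, N1 and back to C2. Each ring carbon carries one hydrogen, and the ring bears no substituent. The two ring carbons that react, C10 and C11, stand across the ring from each other. C10 has N8 on one side and C2 on the other. C11 stands between two nitrogens, N3 and N1.

Written out, the step is `[cH:2]1[cH:10][n:8][n:3][cH:11][n:1]1.CC(=O)O[CH:9]=[CH2:7]>>CC(=O)O[C@@H:9]1[C@@H:11]2[N:3]=[N:8][C@@H:10]([CH:2]=[N:1]2)[CH2:7]1`. As drawn, from left to right, this step is a Diels-Alder reaction of an azine with an alkene.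

Two bonds form, and each joins a ring carbon to an alkene carbon. C10-C7 joins the ring carbon beside N8 to the methylene end. C11-C9 joins the ring carbon between the two nitrogens to the carbon with the acetate group. No bond breaks outright in the structures as drawn, and everything else is a change of bond order. C7-C9 drops to a single bond. N8-N3 rises to a double bond, and C2-N1 rises to a double bond. C10-N8, N3-C11, C2-C10 and C11-N1 each drop to a single bond.

The product, `CC(=O)O[C@@H:9]1[C@@H:11]2[N:3]=[N:8][C@@H:10]([CH:2]=[N:1]2)[CH2:7]1`, is a bicycle with C10 and C11 as its bridgeheads. Three bridges of two atoms each run between them: N8 and N3 joined by a double bond, C2 and N1 joined by a double bond, and the saturated pair C7 and C9. Each of the three rings of this bicycle has six members. C10 now carries N8, C2, C7 and its hydrogen, and C11 carries N3, N1, C9 and its hydrogen. C2 keeps its hydrogen, C7 keeps its two hydrogens, and C9 keeps its hydrogen and the acetate group. The acetate group stands on the bridge carbon bonded to C11, and its own bonds stay as they were.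

How far a bond has come means the share that it has made of its change in Wiberg bond order between the path's two ends; energies are electronic, at B3LYP-D3(BJ)/def2-SVP, in the gas phase, counted from the complex of the two partners. The barrier comes to 25.2 kcal/mol, the reaction energy to -6.6 kcal/mol. The saddle point has C10-C7 at 2.04 Å (bond order 0.47) and C11-C9 at 2.20 Å (bond order 0.36). The 210 steps of its class, computed alike, have a median of 42% for how far the two forming bonds have come at the saddle point, and eight of ten lie between 39% and 44%; here it is 44% on the mean: this step lies at the upper edge of that span. These steps split at their median reaction energy, -7.0 kcal/mol: the more downhill half has its saddle points at a median of 41%, the other half at 43%: in this class the bonds have come less far at the saddle points of the more downhill steps; this step is of the less downhill half. Over 87 classes computed alike the classes' saddle points lie at a median of 27% in the most downhill third of the classes, by their median reaction energies (-107.9 kcal/mol to -31.5 kcal/mol), of 39% in the middle third and of 51% in the third at the uphill end (-9.5 kcal/mol to +39.7 kcal/mol); this step's class, at -7.0 kcal/mol, stands in the last third; for related steps textbooks know this direction, the more downhill the earlier the saddle point, as the Hammond postulate. On the same geometries the more reliable ωB97M-V/def2-TZVP gives this step a reaction energy of -12.7 kcal/mol. At ωB97M-V/def2-TZVP the median reaction energy for this step's class would be about -13 kcal/mol in place of -7.0 kcal/mol.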